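`O[NH:2][CH:9]=[CH2:4]`

I start with the bonds. N2-C4 forms. C9-C4 is drawn double in `O[NH:2][CH:9]=[CH2:4]` and drops to a single bond in `O[N@H+:2]1[CH2:4][CH-:9]1`. Nothing is marked as breaking.

I read the reactant. N2 carries a hydroxyl group and one hydrogen, and it is bonded to C9. C9 is bonded to C4, the terminal methylene carbon. N2 and C4 are both neighbours of C9, so joining them closes a ring. I move on.

I read the product. It has a three-membered ring, and N2, C4 and C9 are its members. N2 now bears a formal positive charge. C9 keeps one hydrogen and has a formal negative charge. The molecule as a whole stays neutral.

At the saddle point the reacting atoms form a ring of three atoms. The saddle point and the minima on both sides were optimised at B3LYP-D3(BJ)/def2-SVP, and every other level is a single point on those structures.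

Now my questions. How high is the barrier at the geometry's own level? What do the other two levels give for it? What does the dispersion term do to it? By how much does the barrier differ at the last level?

I need a convention before any energy: energies are given in electronic energy at B3LYP-D3(BJ)/def2-SVP in the gas phase, unless something else is named, and a barrier is counted from the minimum at the reactant end of the path.

The barriers come next, level by level. In the calculation, the barrier in electronic energy above the minimum at the reactant end of the path in the gas phase, always with the saddle point and the minima on both sides as optimised at B3LYP-D3(BJ)/def2-SVP, comes to 80.8 kcal/mol at B3LYP-D3(BJ)/def2-SVP, 80.7 kcal/mol at B3LYP/def2-SVP and 82.9 kcal/mol at M06-2X/def2-TZVP.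

The reaction energies get their own look. The geometry's own level has a reaction energy of 67.2 kcal/mol in electronic energy between the minima at the two ends of the path at B3LYP-D3(BJ)/def2-SVP in the gas phase. Leaving out the dispersion term yields a reaction energy of 67.3 kcal/mol in electronic energy between the minima at the two ends of the path at B3LYP/def2-SVP//B3LYP-D3(BJ)/def2-SVP in the gas phase. The third level returns a reaction energy of 63.2 kcal/mol in electronic energy between the minima at the two ends of the path at M06-2X/def2-TZVP//B3LYP-D3(BJ)/def2-SVP in the gas phase.

Now the shifts of the barrier. As for dispersion, at B3LYP-D3(BJ)/def2-SVP, in electronic energy, the D3(BJ) dispersion term moves the barrier, counted from the minimum at the reactant end of the path, by 0.2 kcal/mol, which counts as about the same. As for the third level, in electronic energy in the gas phase, the change from B3LYP-D3(BJ)/def2-SVP to M06-2X/def2-TZVP//B3LYP-D3(BJ)/def2-SVP raises the barrier, counted from the minimum at the reactant end of the path, by 2.1 kcal/mol.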